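Which bonds change in the step `CC[CH:1]=[C:4]=O.CCO[CH:6]=[CH2:9]>>CCO[C@@H:6]1[C@H:1](CC)[C:4](=O)[CH2:9]1`, and what stands at each reacting atom?

As drawn, from left to right, this step is a [2+2] cycloaddition of a ketene with an alkene to a cyclobutanone.

Two bonds have to be made, C1-C6 and C4-C9, and none has to be broken outright. Each new bond links a carbon of the ketene to a carbon of the alkene. C1-C4 drops to a single bond, and C9-C6 drops to a single bond. On the left stand two molecules. The ketene `CC[CH:1]=[C:4]=O` has a chain of three atoms, C1, C4 and oxygen, joined by two double bonds; C1 bears one hydrogen and an ethyl group. The alkene `[CH2:9]=[CH:6]OCC` has its double bond between C6 and C9; C6 bears one hydrogen and an ethoxy group, attached through its oxygen, and C9 is a methylene end with two hydrogens. On the right stands one molecule, the cyclobutanone `CCO[C@H:6]1[CH2:9][C:4](=O)[C@H:1]1CC`, a four-membered ring with a carbonyl group. Its ring runs from C6 to C1, on to C4, on to C9 and back to C6, and C4 is the carbonyl carbon. In the product, C1 and C6 are stereocentres, each drawn with a defined configuration.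

By reaction energy is meant the difference between the separate, relaxed molecules of the two sides; the energies are electronic, in the gas phase; the geometries come from B3LYP-D3(BJ)/def2-SVP and stay the same at both levels.

At B3LYP/def2-SVP this step's reaction energy is -19.7 kcal/mol; at B3LYP-D3(BJ)/def2-SVP it is -25.4 kcal/mol: the reaction energy shifts by -5.7 kcal/mol.

Among the 85 steps counted for this class, the same change of level shifts the reaction energy by -6.2 kcal/mol in the median, by -7.5 kcal/mol to -5.0 kcal/mol in eight of ten; this step, one of those counted, lies inside that span.

As to a further step of the class, the class's rule gives that step's reaction energy at B3LYP-D3(BJ)/def2-SVP as the one at B3LYP/def2-SVP less 6.2 kcal/mol, give or take 1.3 kcal/mol (how far that span reaches from its median); what the margin covers is the shift's spread among the counted steps, not the error of either level.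

For this step the rule yields -19.7 kcal/mol less 6.2 kcal/mol, that is -25.9 kcal/mol; the value computed at B3LYP-D3(BJ)/def2-SVP is -25.4 kcal/mol; the two values lie 0.5 kcal/mol apart, inside the margin.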